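Which bonds are made and broken in the step `[H]/[N:6]=[N:3]/[C:9](=C)[CH2:1]C>>[H]/[N:6]=[N+:3](/[C-:9]=C)[CH2:1]C`, and what sits at the reacting atoms? The bond to be made is C1-N3, and the bond to be broken is C1-C9. A class here gathers steps in which the same bonds change; in this step a carbon-nitrogen bond forms and a carbon-carbon bond breaks; its fellow members are steps that start from one molecule, from two public data sets, recomputed here. For the class it counts which bonds change and which of them share an atom, nothing else in the molecule; no member has more than 10 non-hydrogen atoms.

The reactant is a single open-chain molecule with no formal charges. N6 carries one hydrogen and is joined by a double bond to N3. N3 is joined by a single bond to C9, and these two are its only neighbours. C9 is an alkene carbon, with a double bond to an unlabelled terminal methylene and a single bond to C1. C1 is the methylene carbon of an ethyl group, and its other carbon neighbour is an unlabelled methyl group. Both changing bonds end at C1: C1-C9 breaks, and C1-N3 forms, so the ethyl group passes from C9 to the neighbouring N3. At the saddle point, three of the four labelled atoms form a ring, and the other labelled atom lies outside it. New in the product is the C1-N3 bond: N3 now bears the ethyl group and a formal positive charge, while C9 bears a formal negative charge.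

B3LYP-D3(BJ)/def2-SVP, gas phase, for energies, geometries and harmonic frequencies alike; in this class one molecule passes through the saddle point, and both barriers count from the minimum at the reactant end of the path. Zero-point energy is what a molecule's vibrations keep at absolute zero; a barrier takes in its change from starting point to saddle point. This step's barrier is 83.0 kcal/mol in electronic energy and 79.3 kcal/mol with zero-point energy: a correction of -3.7 kcal/mol. In the 250 steps counted for this class the median correction is -2.1 kcal/mol, four in five from -3.1 kcal/mol to -1.7 kcal/mol; this step's correction lies under that range. For a further step of the class: its electronic barrier less 2.1 kcal/mol, margin 1.0 kcal/mol: enough in at least four of five counted steps. Here: 80.9 kcal/mol with the median correction, 79.3 kcal/mol by the calculation: 1.6 kcal/mol apart, outside the margin.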